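Question: in the step drawn below, which bonds change, between which labelled atoms, and what margin belongs on the barrier of a further step of its class?

The groups on the reacting atoms can be read off the drawn step, `C[C:3](C)([C:6]#[CH:4])[O:9][S@@:2](=O)Cc1ccccc1>>C[C:3](C)=[C:6]=[CH:4][S:2](=O)(Cc1ccccc1)=[O:9]`. The step drawn here, read from left to right, is a [2,3] rearrangement of a propargyl sulfinate to an allenyl sulfone.

In the reactant, C3 carries two methyl groups, the alkyne carbon C6 and the oxygen O9. C6 carries no hydrogen and is joined to C3 by a single bond and to C4 by a triple bond. C4 is the terminal alkyne carbon and bears one hydrogen. O9 bridges C3 and S2 by two single bonds. S2 is a stereocentre as drawn, and its three partners are O9, a doubly bonded oxygen and the methylene carbon of a benzyl group.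

The drawing asks for one new sigma bond and the loss of another: C4-S2 forms and C3-O9 breaks. C6-C3 rises to a double bond, and O9-S2 rises to a double bond. C4-C6, triple in the reactant, is a double bond in the product. At the saddle point, the reacting atoms C3, C6, C4, S2 and O9 form a ring of five atoms.

In the product, C3, C6 and C4 make up the allene chain. C3 ends it with its two methyl groups, and C4 ends it with its hydrogen and S2. S2 now has four partners: C4, the benzyl methylene carbon and two doubly bonded oxygens, one of them O9.

Every barrier here is an electronic energy at B3LYP-D3(BJ)/def2-SVP; a barrier is counted from the reactant at its lowest located minimum; the geometries are those optimised in the gas phase, and a solvent model enters by single-point energies on them. The barrier of this step is 29.2 kcal/mol in the gas phase, 28.6 kcal/mol in a conductor-like polarizable continuum model of toluene, a shift of -0.6 kcal/mol with the change of medium. With 85 steps of this class counted, the median shift of the barrier is -1.0 kcal/mol; eight of ten lie between -1.6 kcal/mol and -0.7 kcal/mol; this step, itself not counted, lies above that span. Turning to a further step of this class, the barrier in the gas phase less 1.0 kcal/mol serves as the estimate of the one in the conductor-like model of toluene, the margin being 0.6 kcal/mol, the farthest that the span runs from its median; such a margin leaves the continuum model's own error aside; with 0.6 kcal/mol of margin on 1.0 kcal/mol, eight cases of ten share the sign of the shift, while its size runs from -1.6 kcal/mol to -0.7 kcal/mol: which way is settled, how far is not. On the present step 29.2 kcal/mol less 1.0 kcal/mol comes out at 28.2 kcal/mol; the barrier computed in the conductor-like model of toluene is 28.6 kcal/mol, so that 0.4 kcal/mol lies between the two, inside the margin; the barrier in the gas phase, left as it is, lies 0.6 kcal/mol from the value computed in the conductor-like model of toluene; a step past the span's end nearer the median may still be inside the margin, which goes by the longer side.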